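The first thought on seeing `C[c:9]1[n:8][n:11][cH:4][n:1][n:7]1.O=[N+]([O-])/[CH:10]=[CH:5]/C1CC1>>C[C@@:9]12[N:8]=[N:11][C@@H:4]([N:1]=[N:7]1)[C@H:5](C1CC1)[C@H:10]2[N+](=O)[O-]` concerns the ring of the left-hand molecule and its two carbons. As drawn, from left to right, this step is a Diels-Alder reaction of an azine with an alkene. Partner A is `C[c:9]1[n:8][n:11][cH:4][n:1][n:7]1`, which bears N1, C4, N7, N8, C9 and N11, and partner B is `O=[N+]([O-])/[CH:10]=[CH:5]/C1CC1`, which bears C5 and C10. Two bonds form, C9-C10 and C4-C5. In the drawn product, N7-N1 and N8-N11 rise to double bonds, C9-N7, C9-N8, N1-C4 and N11-C4 drop to single bonds, and C10-C5 drops to a single bond.

The forecaster judged partner A to be strongly electron poor and thought it would want an electron-rich partner. The forecaster judged partner B to be electron poor too, and it expected a mismatched pairing that should push the barrier up. The forecaster thought the cyclopropyl group on C5 would help a little through mild donation. The forecaster thought the methyl group on C9 would hurt a little. From these effects the forecaster inferred a single figure for the barrier above the complex of the two partners.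

The forecaster reasoned that the nitro group would pull electron density from C10. It reasoned that C5 would then carry the more developed bonding capacity toward the ring. The forecaster thought the unsubstituted carbon C4 would be the more accessible and more electrophilic end of the ring. It expected the methyl group to encumber C9, and it expected the nitro group to encumber C10. The forecaster expected uneven bond formation at the transition state, with C4-C5 the shorter and C9-C10 distinctly longer. The forecaster expected a central transition state from a barrier of that size, roughly midway between reactants and product.

The calculation allows these points to be taken one at a time, beginning with the course of the path. The path runs in one stage. The optimised saddle point has C9-C10 measuring 2.14 Å at the transition state. The forecast of 2.45 Å for C9-C10 is 0.31 Å longer than the calculated value. On the other side of the ring, the structure has C4-C5 measuring 2.08 Å. With this bond, the forecast of 2.15 Å for C4-C5 is 0.07 Å longer than the calculated value and counts as a hit. The product structure has C9-C10 measuring 1.56 Å at the product end of the path and C4-C5 measuring 1.56 Å.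

How far have the two forming bonds come at the saddle point? Bond orders are Wiberg bond orders in the IAO basis and charges are IAO charges, at B3LYP-D3(BJ)/def2-SVP. The forming bonds carry a C9-C10 bond order of 0.38 at the transition state and a C4-C5 bond order of 0.41. C9-C10 has made 42% of its change in bond order, and C4-C5 has made 44% of its change in bond order. On average the two forming bonds stand at 43% of their change in bond order. At the transition state, C4-C5 and C9-C10 are about equally far along. The blind forecast that the transition state would be central holds: the transition state is central.

The motion across the saddle point is described by a single imaginary frequency of 489i cm-1. Of the stretching of the two forming bonds in the imaginary mode, C9-C10 makes up 43%. Of the stretching of the two forming bonds in the imaginary mode, C4-C5 makes up 57%.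

The bonds of the ring and of the alkene have figures of their own. The two nitrogen-nitrogen bonds show an N7-N1 bond order of 1.63 at the transition state and an N8-N11 bond order of 1.63. The ring bonds at the methyl-bearing carbon show a C9-N7 bond order of 1.19 and a C9-N8 bond order of 1.19. The ring bonds at the other carbon show an N1-C4 bond order of 1.23 and an N11-C4 bond order of 1.20. The alkene bond shows a C10-C5 bond order of 1.37.

For the frontier orbitals, the gap from the HOMO of partner A to the LUMO of partner B at B3LYP-D3(BJ)/def2-SVP, 4.2 eV, is smaller than the gap from the HOMO of partner B to the LUMO of partner A at B3LYP-D3(BJ)/def2-SVP, 4.6 eV.

The remaining questions concern energy. Unless something else is named, an energy here is an electronic energy with zero-point energy at ωB97M-V/def2-TZVP on geometries from B3LYP-D3(BJ)/def2-SVP in the gas phase and a barrier is counted from the complex of the two partners. Reaching the saddle point means reshaping both molecules. The electronic distortion energy of partner A at B3LYP-D3(BJ)/def2-SVP in the gas phase, 22.6 kcal/mol, is larger than that of partner B, 14.7 kcal/mol. The 22.6 kcal/mol of electronic energy to distort partner A, the 14.7 kcal/mol of electronic energy to distort partner B and the electronic interaction energy of -24.0 kcal/mol between them add up to the barrier of 13.3 kcal/mol in electronic energy above the separated molecules at B3LYP-D3(BJ)/def2-SVP in the gas phase. Across the whole path, the calculation gives a reaction energy of -12.0 kcal/mol between the minima at the two ends of the path, in electronic energy with zero-point energy at ωB97M-V/def2-TZVP//B3LYP-D3(BJ)/def2-SVP in the gas phase. For the step itself, the computed height is a barrier of 24.0 kcal/mol above the complex of the two partners, in electronic energy with zero-point energy at ωB97M-V/def2-TZVP//B3LYP-D3(BJ)/def2-SVP in the gas phase. The blind forecast of 24.0 kcal/mol for the barrier in electronic energy with zero-point energy above the complex of the two partners at ωB97M-V/def2-TZVP//B3LYP-D3(BJ)/def2-SVP in the gas phase is exactly the calculated value and counts as a hit.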